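Three bonds have to be made or broken in `c1coc([C:9]2([N+:1](=[O:6])[O-:3])CCC[CH2:2]2)c1>>[O:6]=[N:1][OH:3].c1coc([C:9]2=[CH:2]CCC2)c1`: H2-O3 forms, while H2-C2 and C9-N1 break. As drawn, from left to right, this step is a five-centre loss of nitrous acid from a nitroalkane. The reactant is built on a saturated carbon ring of five atoms. C9 is a quaternary ring carbon: it carries the nitro group through N1 and a furan ring through the furan carbon next to the furan oxygen. C2 is a ring methylene bonded directly to C9, and H2 is one of its two hydrogens. Within the nitro group, N1 has a formal positive charge and is double-bonded to O6 and single-bonded to O3, which has the formal negative charge. O3, the atom that receives H2, lies three bonds from C2 by way of C9 and N1. In the products, C2-C9 rises to a double bond in a cyclopentene ring, with C9 bearing the furan ring and C2 one hydrogen. The other product is neutral: N1 bears O6 and O3, and O3 bears the former H2. Both barriers are electronic energies in the gas phase, counted from the reactant at its lowest located minimum, on geometries from B3LYP-D3(BJ)/def2-SVP. At B3LYP/def2-SVP this step's barrier is 32.7 kcal/mol, at B3LYP-D3(BJ)/def2-SVP 33.4 kcal/mol: a move by +0.7 kcal/mol. That move has a median of +0.4 kcal/mol in its class (94 steps computed alike) and runs from -0.3 kcal/mol to +1.1 kcal/mol in eight of ten: this step lies inside that span. A small median move, +0.4 kcal/mol: the allowance is what to mind; take the barrier at B3LYP/def2-SVP of a next step computed alike and add the median of its class; the barrier at B3LYP-D3(BJ)/def2-SVP should lie within 0.7 kcal/mol of that: in the class itself that held for eight of ten or more of the steps. If nothing is added, this step's barrier at B3LYP/def2-SVP is 0.7 kcal/mol off the one at B3LYP-D3(BJ)/def2-SVP; the sum with the median, 33.1 kcal/mol, is 0.3 kcal/mol off, within the allowance. None of the 94 steps counted is this step.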